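The bonds to be made and broken in `C/[N+:9]([O-:8])=[CH:3]/C1CC1.CC(=O)[C:6]#[CH:7]>>CC(=O)[C:6]1=[CH:7][O:8][N:9](C)[C@@H:3]1C1CC1` can be read from the labels: C3-C6 and O8-C7 form, and no bond is broken outright. Two further bonds change as drawn: C3-N9 drops to a single bond, and the triple bond C6-C7 drops to a double bond. One partner, `C/[N+:9]([O-:8])=[CH:3]/C1CC1`, is a nitrone. Its N9 bears a formal positive charge, a methyl group and O8, which carries the formal negative charge, and N9 is double-bonded to C3. C3 carries one hydrogen and a cyclopropyl group. The other partner, `CC(=O)[C:6]#[CH:7]`, is a terminal alkyne: C7 bears one hydrogen, and C6 bears an acetyl group. The nitrone supplies a chain of three atoms, C3, N9 and O8, and the alkyne supplies the two atoms C6 and C7. The pairing in this step joins C3 to C6, the alkyne carbon with the acetyl group, and O8 to C7, the alkyne carbon with the hydrogen. The product, `CC(=O)[C:6]1=[CH:7][O:8][N:9](C)[C@@H:3]1C1CC1`, has a ring of five atoms that runs from C6 through C7, O8, N9 and C3 and back to C6. Neither N9 nor O8 bears a formal charge in it. C6-C7 is the one double bond of the ring, and C3 is a stereocentre with a hydrogen, the cyclopropyl group, N9 and C6 on it. C3 has three neighbours in the nitrone and four in the product; C6 and C7 have two each in the alkyne and three each in the product; O8 has one and then two. No bond of the cyclopropyl ring or the acetyl group changes as drawn. C3-C6 and O8-C7 form in the same step, through one transition state, where the reacting atoms form a ring of five atoms.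

No structure was relaxed in a solvent: each number there rests on single points at the gas-phase geometries and is set against the gas phase; energies are electronic, at B3LYP-D3(BJ)/def2-SVP, the barrier counted from the complex of the two partners; 0.5 kcal/mol or less counts as about the same. The calculation gives the step a barrier of 12.5 kcal/mol in the gas phase. The conductor-like model raises the barrier by 0.4 kcal/mol in acetonitrile and raises it by 0.2 kcal/mol in toluene: both count as about the same as in the gas phase. SMD leaves the barrier unchanged to the tenth of a kcal/mol in acetonitrile and raises it by 0.1 kcal/mol in toluene: both count as about the same as in the gas phase. Which of the two continuum models is used, the conductor-like one or SMD, moves the barrier by no more than 0.5 kcal/mol for either solvent. By charge is meant the IAO charge. The labelled atoms are C3, N9 and O8 of the nitrone and C6 and C7 of the alkyne: at them C3-C6 and O8-C7 form, C3-N9 drops to a single bond, C6-C7 drops to a double bond, and N9-O8 is drawn single on both sides. Signs aside, the labelled atoms bear 0.28 e less charge at the transition state than at the reactant end of the path. Of every 100 steps computed alike whose labelled atoms bear over 0.10 e less charge, signs aside, at the transition state, acetonitrile in the conductor-like model lowers the barrier in 31, leaves it about the same in 36 and raises it in 33: this step is one of the 36 with about the same barrier; in SMD acetonitrile leaves this step's barrier about the same.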